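In `COC(OC)[C:5](/[CH:8]=[N:1]/C)=[N+:3]=[N-:4]>>COC(OC)[c:5]1[cH:8][n:1](C)[n:4][n:3]1`, the bond that has to be made is N1-N4, and no bond has to be broken. The step drawn here, read from left to right, is a ring closure of an alpha-diazoimine to a 1,2,3-triazole.

What is the molecule on the left? It is the open chain `C/[N:1]=[CH:8]/[C:5](=[N+:3]=[N-:4])C(OC)OC`. Its diazo group, made up of N3 and N4, stands on C5, and its imine is the double bond N1-C8. The single bond C8-C5 joins the two units. N3 carries a formal positive charge and N4 a formal negative charge.

Which atoms have to meet? N1, C8, C5, N3 and N4 lie in one unbranched line, with the imine nitrogen N1 at one end and the diazo terminus N4 at the other. The new bond N1-N4 closes that line on itself.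

What is the molecule on the right? It is `COC(OC)c1cn(C)nn1`, a ring of five atoms, three of them nitrogen, and it carries no formal charges.

What becomes of the bonds between the ends of the line? N1-C8 drops to a single bond. C8-C5 rises to a double bond in the drawn ring, and C5-N3 drops to a single bond.

What sits at the reacting atoms? N1 carries a methyl group, and N4 carries no substituent. C8 carries one hydrogen, and C5 carries the dimethoxymethyl group, whose central carbon holds two methoxy groups.

Throughout this class one molecule becomes another; the two reaction energies told here are taken between the reactant and the product, each at its lowest located minimum, as the product side's energy less the reactant side's; a single level serves throughout, B3LYP-D3(BJ)/def2-SVP in the gas phase, for geometries and harmonic frequencies too. The electronic reaction energy of this step, -23.0 kcal/mol, becomes -20.8 kcal/mol with zero-point energy: the correction amounts to +2.2 kcal/mol. Zero-point energy is what vibrations hold even at absolute zero; no molecule is gained or lost here, so the correction reflects stiffer or softer vibrations, not more or fewer of them. Whatever the class, over 14,077 computed steps in which one molecule becomes another, the largest with 26 non-hydrogen atoms, the corrections centre on a median of 0.0 kcal/mol, with four in five between -0.9 kcal/mol and +1.8 kcal/mol; without a class to go by, the estimate is the electronic reaction energy itself, give or take 1.8 kcal/mol. In this class by itself 92 steps are counted: a median correction of +2.1 kcal/mol, with four in five from +1.8 kcal/mol to +2.5 kcal/mol; this step's own correction lies inside that range. Knowing the class sharpens the estimate: add 2.1 kcal/mol to the electronic reaction energy of a further step to reach the one with zero-point energy, margin 0.4 kcal/mol, as far as that range reaches from the median; the two margins come from how far the corrections scatter; the error of the level itself is in neither. Here the rule by the count of molecules leaves -23.0 kcal/mol as it stands, and the calculation gives -20.8 kcal/mol: a gap of 2.2 kcal/mol, outside that rule's margin of 1.8 kcal/mol. By the class's median, -23.0 kcal/mol plus 2.1 kcal/mol, the estimate for this step is -20.9 kcal/mol: a gap of 0.1 kcal/mol to the computed -20.8 kcal/mol, inside the class's margin of 0.4 kcal/mol; on this step the class's rule is the closer of the two.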